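On seeing `O[C:2]1=[CH:7][N:8]=[CH:3][CH2:6]1` set beside `O[C:2]([CH:7]=[N+:8]=[CH-:3])=[CH2:6]`, the forecaster thought of a thermal electrocyclic opening of a non-aromatic ring of five atoms. The drawn structures show what has to happen. C6 is a methylene carbon joined to the hydroxy-bearing C2 on one side and to the imine carbon C3 on the other. C6-C3 breaks, and the ring becomes an open chain. In that chain C6 is a terminal methylene group on C2, N8 carries a formal positive charge and C3 a formal negative one.

The forecaster reasoned that the nature of the product should govern the energetics. It pictured the open chain as a charge-separated dipole that would lie high above the closed ring, since the same electrons would sit in a strong carbon-carbon single bond in the ring. The hydroxy group on C2 was thought to help the open chain somewhat, but the forecaster judged that this could not make up for trading a single bond for separated charges. The barrier was therefore expected to exceed that of simple ring openings of the cyclohexadiene kind. From a product expected to lie high above the reactant, the forecaster inferred that the transition state should look like the product and so be late. The breaking bond should then be a long partial bond, largely cleaved at the saddle point.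

The calculation can now be followed one item at a time, beginning with the course of the path: the path runs in one stage. At the saddle point the reacting atoms form a ring of five atoms. The geometry of the breaking bond comes next. The optimised structures have C6-C3 measuring 1.51 Å at the reactant end of the path and C6-C3 measuring 2.46 Å at the transition state. On this distance, the forecast of 2.25 Å for C6-C3 is 0.21 Å shorter than the calculated value.

The electronic side of the same event needs a convention: by bond order is meant the Wiberg bond order in the IAO basis, by charge the IAO charge, at B3LYP-D3(BJ)/def2-SVP. For the breaking bond the analysis gives a C6-C3 bond order of 0.30 at the transition state, and C6-C3 stands at 76% of its change in bond order. The other four bonds of the ring can be read at the same point. On the carbon side there are a C6-C2 bond order of 1.52 and a C2-C7 bond order of 1.23. On either side of the nitrogen atom stand a C7-N8 bond order of 1.42 and a C3-N8 bond order of 1.96. The two carbon atoms that part can also be followed through their charges. The reactant has C3 with a charge of 0.00 e at the reactant end of the path and C6 with a charge of -0.29 e; the saddle point has C3 with a charge of -0.10 e at the transition state and C6 with a charge of -0.38 e. As to where the saddle point lies along the path, the blind forecast that the transition state would be late holds: the saddle point is late.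

What remains is the energy, and here too a convention is stated once: energies are given in electronic energy at M06-2X/def2-TZVP//B3LYP-D3(BJ)/def2-SVP in the gas phase, unless something else is named, and a barrier is counted from the minimum at the reactant end of the path. Between ring and open chain the computed profile has a reaction energy of 46.2 kcal/mol in electronic energy between the minima at the two ends of the path at M06-2X/def2-TZVP//B3LYP-D3(BJ)/def2-SVP in the gas phase. For the climb to the saddle point the calculation finds a barrier in electronic energy above the minimum at the reactant end of the path at M06-2X/def2-TZVP//B3LYP-D3(BJ)/def2-SVP in the gas phase that comes to 59.3 kcal/mol. The blind forecast of 40.0 kcal/mol for the barrier in electronic energy above the minimum at the reactant end of the path at M06-2X/def2-TZVP//B3LYP-D3(BJ)/def2-SVP in the gas phase lies 19.3 kcal/mol under the calculated value.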